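The step as drawn is `CS(=O)(=O)[C:2]([CH:5]=[CH2:8])=[CH2:4].CC/[CH:6]=[N:7]/C>>CC[C@H:6]1[CH2:4][C:2](S(C)(=O)=O)=[CH:5][CH2:8][N:7]1C`. The methylsulfonyl group sits on C2, a carbon that lies next to one of the reacting ends of the carbon chain. C2 is joined by a double bond to the methylene end C4 and by a single bond to C5, and C5 is joined by a double bond to the other methylene end, C8. In the heterodienophile `CC/[CH:6]=[N:7]/C`, C6 carries an ethyl group and one hydrogen, N7 carries a methyl group, and a double bond joins C6 to N7.

What must change between the two sides? Two new bonds are needed: C4-C6 forms and C8-N7 forms. C2-C5 rises to a double bond, while C4-C2, C5-C8 and C6-N7 each drop to a single bond. The product `CC[C@H:6]1[CH2:4][C:2](S(C)(=O)=O)=[CH:5][CH2:8][N:7]1C` is a six-membered ring of C2, C4, C6, N7, C8 and C5, with the methylsulfonyl group still on C2 and the ethyl group still on C6.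

The step drawn here, read from left to right, is a hetero-Diels-Alder reaction of a diene with a heterodienophile.

Where was the path located? The saddle point and the minima on both sides were optimised at B3LYP-D3(BJ)/def2-SVP in gas phase. This saddle point is exo, and its reacting atoms form a ring of six atoms.

How high is this saddle point at the level of its own geometry? Energies are given in electronic energy at B3LYP-D3(BJ)/def2-SVP in the gas phase and a barrier is counted from the separated molecules, unless something else is named. The calculation finds a 13.0 kcal/mol barrier in electronic energy above the separated molecules at B3LYP-D3(BJ)/def2-SVP in the gas phase.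

What do other levels give on these same structures? A single point with another basis set yields a 14.0 kcal/mol barrier in electronic energy above the separated molecules at B3LYP-D3(BJ)/6-31G(d)//B3LYP-D3(BJ)/def2-SVP in the gas phase. A single point with another functional and another basis set yields a 20.6 kcal/mol barrier in electronic energy above the separated molecules at ωB97X-D/def2-TZVP//B3LYP-D3(BJ)/def2-SVP in the gas phase.

And what separates the two ends of the step? For the geometry's own level, the energy between the two sides comes out as a -36.0 kcal/mol reaction energy in electronic energy between the separate, relaxed molecules of the two sides at B3LYP-D3(BJ)/def2-SVP in the gas phase. The single point with another basis set yields a -35.1 kcal/mol reaction energy in electronic energy between the separate, relaxed molecules of the two sides at B3LYP-D3(BJ)/6-31G(d)//B3LYP-D3(BJ)/def2-SVP in the gas phase. The single point with another functional and another basis set yields a -36.9 kcal/mol reaction energy in electronic energy between the separate, relaxed molecules of the two sides at ωB97X-D/def2-TZVP//B3LYP-D3(BJ)/def2-SVP in the gas phase.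

How far does the barrier from that last single point stand from the one at the geometry's own level? In electronic energy in the gas phase, the change from B3LYP-D3(BJ)/def2-SVP to ωB97X-D/def2-TZVP//B3LYP-D3(BJ)/def2-SVP raises the barrier, counted from the separated molecules, by 7.6 kcal/mol.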